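Look with me at the bonds to be made and broken in this drawing: `CC1=CC(C)(C)Nc2ccc(OC(=O)[c:4]3ccc4[c:9]([cH:3]3)OCO4)cc21.[CH3:8]>>CC1=CC(C)(C)Nc2ccc(OC(=O)[C:4]3C=CC4=[C:9](OCO4)[C@@H:3]3[CH3:8])cc21`. One bond forms, C3-C8, between the methyl radical and the ring carbon C3, and the drawing breaks none. What else changes? C4-C3 and C9-C3 belong to the aromatic ring of the substrate, and in the product you see both drawn as single bonds. Read left to right, the step is an addition of a small carbon radical to a carbon of a six-membered aromatic ring.

Now, what sits around the reacting atoms? C3 carries one hydrogen and stands between C4 and C9, and in the product it bears the methyl group as well. C4 carries the ester group, and the product shows C4 as the radical centre. C9 carries an oxygen. That oxygen belongs to a five-membered ring, completed by a methylene group and a second oxygen.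

That leaves you with questions. How close is C8 to C3 at the transition state? How much do the ring bonds at C3 stretch? How high is the barrier, and where does the step end?

Take the new bond. The transition state shows C3-C8 at 2.20 Å at the transition state. Next to it stands C3-C8 at 1.54 Å at the product end of the path.

And the ring bonds? The calculation has C4-C3 at 1.40 Å at the reactant end of the path and C9-C3 at 1.37 Å at the reactant end of the path. Then come C4-C3 at 1.43 Å at the transition state and C9-C3 at 1.39 Å at the transition state. Then you reach C4-C3 at 1.51 Å at the product end of the path and C9-C3 at 1.48 Å at the product end of the path.

Let us turn to the energies: gas-phase free energy (298 K, 1 atm, low modes after Grimme) is meant, and barriers count from the separated molecules, save where noted. A neural network potential, OrbMol v2, supplied both geometries and energies. How high is the climb? The step has an 18.0 kcal/mol barrier. And where does it finish? For the whole step you have a -5.0 kcal/mol reaction energy between the separate, relaxed molecules of the two sides. Only one starting conformer was followed. The potential's training target was ωB97M-V/def2-TZVPD, which it reproduces approximately. The numbers include one correction fitted to DFT on like steps: the energy of the separated reactants was raised by four tenths of a kcal/mol.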